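`Cl[C:9]#[N+:8][N-:4]c1ccccc1.FC(F)(F)[N:5]=[CH2:6]`

Five atoms make up the ring in which the bonds change: C9, N8, N4, C6 and N5. A sceptic starts with the drawing. The reaction as drawn is `Cl[C:9]#[N+:8][N-:4]c1ccccc1.FC(F)(F)[N:5]=[CH2:6]>>FC(F)(F)[N:5]1[C:9](Cl)=[N:8][N:4](c2ccccc2)[CH2:6]1`. As drawn, from left to right, this step is a 1,3-dipolar cycloaddition of a nitrile imine to an imine.

Read the left-hand species atom by atom, `Cl[C:9]#[N+:8][N-:4]c1ccccc1`: C9 carries the chlorine and a triple bond to N8, which bears the formal positive charge; N8 is joined to N4, which bears the formal negative charge and the phenyl ring. The partner, `FC(F)(F)[N:5]=[CH2:6]`, has N5 carrying the trifluoromethyl group and a double bond to C6, a methylene end. In the product, `FC(F)(F)[N:5]1[C:9](Cl)=[N:8][N:4](c2ccccc2)[CH2:6]1`, C9 is bonded to N5 and N4 to C6, so the five atoms close a ring. Two bonds form, C9-N5 and N4-C6, while N5-C6 drops to a single bond and C9-N8 to a double bond. C9 keeps its chlorine, N4 its phenyl ring and N5 its trifluoromethyl group.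

Three matters stay open: the place of the transition state, its height, and the order in which the two new bonds change. Any figure needs its terms stated. Energies come on these terms: unless something else is named, an energy here is an electronic energy at B3LYP-D3(BJ)/def2-SVP in the gas phase, and a barrier is counted from the complex of the two partners. As for the bonds, the charges are IAO charges and the bond orders are of Wiberg's kind, in the IAO basis.

Take C9 and N5, then N4 and C6: how far apart do they stand at a point on the climb, and what bond order does each pair have? 24% into the stretch of the path in which the bonds change, the electronic energy at B3LYP-D3(BJ)/def2-SVP in the gas phase stands at 2.5 kcal/mol above the complex of the two partners; C9-N5 is 2.44 Å long (bond order 0.12), N4-C6 is 2.40 Å long (0.16).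

Where does the transition state lie? The transition state lies at 35% of the stretch of the path in which the bonds change. How high does it stand at each of two levels? The calculation gives a barrier of 2.8 kcal/mol in electronic energy above the complex of the two partners at B3LYP-D3(BJ)/def2-SVP in the gas phase. Beside it stands a barrier of 4.4 kcal/mol in electronic energy above the complex of the two partners at ωB97M-V/def2-TZVP//B3LYP-D3(BJ)/def2-SVP in the gas phase.

Does either new bond, C9-N5 or N4-C6, stand further along at that point? N4-C6 and C9-N5 are about equally far along at the transition state. And how far have the bond changes come there? Judged by how far the bond changes have come, the transition state is early.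

Over the whole stretch, do C9-N5 and N4-C6 change together or one after the other? Along the path N4-C6 and C9-N5 change together. A sceptic wants figures for that: at what point does each of the two reach half of its change? C9-N5 reaches half of its change at 58% of the stretch of the path in which the bonds change, and N4-C6 reaches half of its change at 57% of that stretch. The path runs in one stage.

One more look at C9-N5 and N4-C6: how long are they, and what bond order do they carry, further along the stretch? 50% into the stretch of the path in which the bonds change, the electronic energy at B3LYP-D3(BJ)/def2-SVP in the gas phase stands at 0.9 kcal/mol above the complex of the two partners; C9-N5 is 2.08 Å long (bond order 0.38), N4-C6 is 2.11 Å long (0.40). The point at 50% of that stretch is not the path's end: its energy stands 58.4 kcal/mol above the minimum at the product end of the path. Over the step as drawn, the calculation finds a -57.5 kcal/mol reaction energy in electronic energy between the minima at the two ends of the path at B3LYP-D3(BJ)/def2-SVP in the gas phase.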